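`CC(C)C[N+:6]([B-:4](F)(F)[CH2:7][CH:2]=[CH2:3])=[CH2:8]`

The ring of atoms in which the bonds change has six members: C3, C2, C7, B4, N6 and C8. The step as drawn is `CC(C)C[N+:6]([B-:4](F)(F)[CH2:7][CH:2]=[CH2:3])=[CH2:8]>>CC(C)C[N:6]([B:4](F)F)[CH2:8][CH2:3][CH:2]=[CH2:7]`.

As drawn, from left to right, this step is a transfer of the allyl group from boron to the imine carbon within the adduct of an allylborane with an imine, over a ring of six, giving an aminoborane.

What stands on the left? One molecule, `[CH2:3]=[CH:2][CH2:7][B-:4](F)(F)[N+:6](=[CH2:8])CC(C)C`, with a formal positive charge on N6 and a formal negative charge on B4. Its allyl group is attached to boron through C7, a methylene carbon. The double bond of that group is C3-C2, with C3 as its methylene end. The double bond of the imine is N6-C8, and C8 is a methylene end too. Two fluorine atoms sit on B4, and an isobutyl group sits on N6.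

What stands on the right? One molecule again, `[CH2:7]=[CH:2][CH2:3][CH2:8][N:6](CC(C)C)[B:4](F)F`, with no formal charge on any atom. A chain of four carbons runs from N6 through C8, C3 and C2 to C7. C7, bonded to boron on the left, is here the methylene end of a terminal double bond.

Which single bonds are new, and which are gone? C3-C8 forms, and C7-B4 breaks.

What becomes of the two double bonds on the left? N6-C8 drops to a single bond. C3-C2 drops to a single bond, and C2-C7 rises to a double bond.

Both reaction energies are taken between the reactant and the product, each at its lowest located minimum, the reactant side's energy being taken off the product side's; the geometries, the harmonic frequencies and the energies all come from one level, B3LYP-D3(BJ)/def2-SVP in the gas phase; the class is one in which one molecule becomes another. This step has an electronic reaction energy of -22.4 kcal/mol; with zero-point energy it stands at -20.7 kcal/mol: a correction of +1.7 kcal/mol. Every vibration keeps some energy even at absolute zero, its zero-point energy, and the correction is the change of that energy; as many molecules leave as entered, and what changes is how stiff the vibrations are. Class aside, over 17,607 computed steps in which one molecule becomes another, none larger than 26 non-hydrogen atoms, the median correction is 0.0 kcal/mol, four in five from -0.9 kcal/mol to +1.9 kcal/mol; where no class is known, the rule by the count of molecules adds nothing to the electronic reaction energy; keep a margin of 1.9 kcal/mol. Among 192 counted steps of this class the median correction is +1.8 kcal/mol; +1.5 kcal/mol to +2.1 kcal/mol holds four in five; this step lies inside that range. With the class known, add 1.8 kcal/mol to a further step's electronic reaction energy to get the one with zero-point energy, with a margin of 0.3 kcal/mol, and at least four in five of the counted corrections lie that near the median; a margin here is on the correction alone, not on the reaction energy's own accuracy. This step by the count of molecules: -22.4 kcal/mol unchanged, against -20.7 kcal/mol from the calculation, a gap of 1.7 kcal/mol, inside the count's margin of 1.9 kcal/mol. The class's rule yields -22.4 kcal/mol plus 1.8 kcal/mol, that is -20.6 kcal/mol, and leaves 0.1 kcal/mol to the computed -20.7 kcal/mol: inside the class's margin of 0.3 kcal/mol; of the two the class's rule lands nearer.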